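`Clc1ccc([C:4]#[N+:2][S-:8])cc1.C[C:9]#[CH:6]`

The question asks how high the barrier of this step is and on what that number depends.

C4 carries a para-chlorophenyl group and is bonded to N2, which bears the formal positive charge. S8 is bonded to N2, stands at the end of the chain and bears the formal negative charge. In the alkyne, C9 carries the methyl group and C6 carries a hydrogen. The reaction as drawn is `Clc1ccc([C:4]#[N+:2][S-:8])cc1.C[C:9]#[CH:6]>>C[c:9]1[s:8][n:2][c:4](-c2ccc(Cl)cc2)[cH:6]1`. As drawn, from left to right, this step is a 1,3-dipolar cycloaddition of a nitrile sulfide to an alkyne. Two bonds form, C4-C6 and S8-C9. The product is a five-membered ring with sulfur and nitrogen side by side.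

The forecaster reasoned that the sulfur end was soft and polarisable. It thought the carbon-nitrogen-sulfur unit weakly held together. It expected a small frontier orbital gap to the terminal alkyne. It judged that the remote chlorine would do little. The forecaster concluded that the addition should be easy. It expected the product ring to gain delocalisation energy. It thought the nitrile sulfide a high-energy species, so it expected a strongly downhill step.

What follows is electronic energy at ωB97M-V/def2-TZVP on geometries from B3LYP-D3(BJ)/def2-SVP in the gas phase wherever nothing else is named, with each barrier counted from the separated molecules. The step faces a barrier of 11.9 kcal/mol in electronic energy above the separated molecules at ωB97M-V/def2-TZVP//B3LYP-D3(BJ)/def2-SVP in the gas phase. Concerning the height of this climb, the blind forecast of 9.0 kcal/mol for the barrier in electronic energy above the separated molecules at ωB97M-V/def2-TZVP//B3LYP-D3(BJ)/def2-SVP in the gas phase lies 2.9 kcal/mol under the calculated value.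

Zero-point energy is the first correction, and the step then shows a barrier of 12.6 kcal/mol in electronic energy with zero-point energy above the separated molecules at ωB97M-V/def2-TZVP//B3LYP-D3(BJ)/def2-SVP in the gas phase. Enthalpy brings a barrier of 12.2 kcal/mol in enthalpy above the separated molecules at ωB97M-V/def2-TZVP//B3LYP-D3(BJ)/def2-SVP in the gas phase. Free energy with every vibration harmonic brings a barrier of 23.2 kcal/mol in free energy (harmonic, 1 atm) above the separated molecules at ωB97M-V/def2-TZVP//B3LYP-D3(BJ)/def2-SVP in the gas phase.

The treatment of low modes after Grimme gives each vibration an entropy between that of a harmonic oscillator and that of a free rotor, closer to the rotor the softer the vibration, while zero-point energy and enthalpy stay harmonic. This treatment yields a barrier of 23.7 kcal/mol in free energy (low modes after Grimme, 1 atm) above the separated molecules at ωB97M-V/def2-TZVP//B3LYP-D3(BJ)/def2-SVP in the gas phase. A change of standard state brings a barrier of 21.8 kcal/mol in free energy (low modes after Grimme, 1 M) above the separated molecules at ωB97M-V/def2-TZVP//B3LYP-D3(BJ)/def2-SVP in the gas phase. Its harmonic counterpart is a barrier of 21.3 kcal/mol in free energy (harmonic, 1 M) above the separated molecules at ωB97M-V/def2-TZVP//B3LYP-D3(BJ)/def2-SVP in the gas phase.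

All of these count from the separated molecules. A second count of the same saddle point shows a barrier of 16.6 kcal/mol in electronic energy above the complex of the two partners at ωB97M-V/def2-TZVP//B3LYP-D3(BJ)/def2-SVP in the gas phase. The free-energy count from the same complex, with low modes after Grimme, comes to a barrier of 18.3 kcal/mol in free energy (low modes after Grimme, 1 M) above the complex of the two partners at ωB97M-V/def2-TZVP//B3LYP-D3(BJ)/def2-SVP in the gas phase. Counted from the complex of the two partners the barrier in electronic energy at B3LYP-D3(BJ)/def2-SVP in the gas phase is 6.1 kcal/mol higher than counted from the separated molecules. The depth of the complex is no sharp number here: in a double-zeta basis close partners borrow each other's basis functions, and that lowers both the complex and the transition state by a few kcal/mol against the separated molecules.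

The step leads to the ring `Cc1cc(-c2ccc(Cl)cc2)ns1`. The path closes on a -81.4 kcal/mol reaction energy in electronic energy between the minima at the two ends of the path at ωB97M-V/def2-TZVP//B3LYP-D3(BJ)/def2-SVP in the gas phase. The same ends show a -73.7 kcal/mol reaction energy in electronic energy between the minima at the two ends of the path at B3LYP-D3(BJ)/def2-SVP in the gas phase. The two sides show a -86.2 kcal/mol reaction energy in electronic energy between the separate, relaxed molecules of the two sides at ωB97M-V/def2-TZVP//B3LYP-D3(BJ)/def2-SVP in the gas phase. The blind forecast of -78.0 kcal/mol for the reaction energy in electronic energy between the separate, relaxed molecules of the two sides at ωB97M-V/def2-TZVP//B3LYP-D3(BJ)/def2-SVP in the gas phase lies 8.2 kcal/mol over the calculated value.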